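A: The drawn step is `O=[N+]([O-])c1ccc(/[N:8]=[CH:2]/[CH:1]=[N+:6]=[N-:4])cc1>>O=[N+]([O-])c1ccc(-[n:8]2[n:4][n:6][cH:1][cH:2]2)cc1`. The imine nitrogen N8 carries the aryl ring, which bears a nitro group opposite the point of attachment. C2 is bonded to N8, C1 is bonded to C2, and each of these two carbons holds one hydrogen.

B: And the far end of the chain?

A: N6, the inner diazo nitrogen, has the formal plus charge and is bonded to C1. N4, the terminal nitrogen, has the formal minus charge and carries no substituent. The step drawn here, read from left to right, is a ring closure of an alpha-diazoimine to a 1,2,3-triazole.

B: Which bond must form?

A: N8-N4 is the one new bond drawn. It joins the two ends of the chain. The product holds a five-membered ring. The aryl group stays on N8.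

B: What should this closure cost, judging from the structures?

A: The forecaster reasoned that a conjugated chain and a stabilised ring in the product would make the closure easy. The forecaster argued that the nitrophenyl group would pull density from N8 and make it a poorer nucleophile toward N4. Reorganising the extended chain should add some cost. Losing the delocalisation of the diazo group should add to it as well. The forecaster concluded that the barrier would come from balancing these effects against the driving force.

B: And the new bond at the saddle point?

A: The forecaster reasoned that the N8-N4 separation would still be long, since the closure would be early and the atoms small.

B: What does the optimised structure have?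

A: In the calculation the saddle point has a single imaginary frequency of 160i cm-1 and N8-N4 at 2.25 Å at the transition state. The closed ring then has N8-N4 at 1.36 Å at the product end of the path. The blind forecast of 2.05 Å for N8-N4 at the transition state was 0.20 Å too short.

B: How does the path get there?

A: The path runs in one stage.

B: How far has the bonding moved at the saddle point?

A: The charges are IAO charges and the bond orders are of Wiberg's kind, in the IAO basis, at B3LYP-D3(BJ)/def2-SVP. The structure carries an N8-N4 bond order of 0.32 at the transition state, and N8-N4 stands at 22% of its change in bond order. Along the chain the same structure has an N8-C2 bond order of 1.61, a C2-C1 bond order of 1.27 and an N6-N4 bond order of 2.24.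

B: Where does that place the saddle point on the path?

A: This is an early transition state.

B: How high is the climb?

A: Unless something else is named, an energy here is an electronic energy at ωB97M-V/def2-TZVP on geometries from B3LYP-D3(BJ)/def2-SVP in the gas phase, and a barrier is counted from the minimum at the reactant end of the path. The calculation arrives at a 10.1 kcal/mol barrier in electronic energy above the minimum at the reactant end of the path at ωB97M-V/def2-TZVP//B3LYP-D3(BJ)/def2-SVP in the gas phase. The blind forecast of 18.0 kcal/mol for the barrier in electronic energy above the minimum at the reactant end of the path at ωB97M-V/def2-TZVP//B3LYP-D3(BJ)/def2-SVP in the gas phase was 7.9 kcal/mol too high.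

B: And with a continuum solvent model around the molecule?

A: Going from the gas phase to the SMD (solvation model based on density) continuum model of acetonitrile at B3LYP-D3(BJ)/def2-SVP, in electronic energy, moves the barrier, counted from the minimum at the reactant end of the path, by 0.2 kcal/mol, which counts as about the same.

B: Where does the step end?

A: The closure comes to a reaction energy of -20.6 kcal/mol in electronic energy between the minima at the two ends of the path at ωB97M-V/def2-TZVP//B3LYP-D3(BJ)/def2-SVP in the gas phase.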